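`CC(C)(C)[CH:2]=[N+:5]=[N-:4].[CH:9]#[CH:6]`

Which bonds have to be made and broken? Two bonds form, C2-C9 and N4-C6, and none breaks: `CC(C)(C)[CH:2]=[N+:5]=[N-:4].[CH:9]#[CH:6]>>CC(C)(C)[C@@H:2]1[N:5]=[N:4][CH:6]=[CH:9]1`.

The step drawn here, read from left to right, is a 1,3-dipolar cycloaddition of a diazo compound to an alkyne.

What are the two molecules? The diazo compound carries a tert-butyl group and one hydrogen on C2, which is joined to N5 and through it to the terminal N4. N5 bears the positive formal charge and N4 the negative one. The alkyne consists of C9 and C6, each with one hydrogen.

What becomes of the bonds already there? C2-N5, drawn double, drops to a single bond. C9-C6, a triple bond in the alkyne, stands as a double bond in the product.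

What does the product look like? C2, N5, N4, C6 and C9 make a ring of five atoms as drawn, with N5-N4 drawn double, and the molecule carries no formal charge. C2 holds four different neighbours: the tert-butyl group, hydrogen, N5 and C9.

The structures are the gas-phase ones throughout, and a solvent model is laid on them in single-point calculations; all barriers rest on electronic energies from B3LYP-D3(BJ)/def2-SVP; as its zero a barrier has the separated molecules.

For this step the calculation gives a barrier of 11.1 kcal/mol in a conductor-like polarizable continuum model of acetonitrile and of 10.1 kcal/mol in the SMD (solvation model based on density) continuum model of acetonitrile, and the shift is -1.0 kcal/mol.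

Looking at all 520 counted steps of this class, a median shift of -0.8 kcal/mol is found, and a span of -1.3 kcal/mol to -0.2 kcal/mol for eight of ten; this step belongs to those counted and lies within that span.

Turning to a further step of this class, the barrier in the SMD model of acetonitrile is estimated as the one in the conductor-like model of acetonitrile less 0.8 kcal/mol, in most cases within 0.6 kcal/mol (so far does the span reach from its median); the margin is on the shift alone, not on how true either model is; the margin of this class is larger than half of its median shift (0.6 kcal/mol against 0.8 kcal/mol): in eight of ten counted steps the barrier shifts the same way, by -1.3 kcal/mol at one end and -0.2 kcal/mol at the other.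

On the present step 11.1 kcal/mol less 0.8 kcal/mol comes out at 10.3 kcal/mol, and the calculation in the SMD model of acetonitrile has 10.1 kcal/mol; the gap, 0.2 kcal/mol, lies inside the margin; without the 0.8 kcal/mol of the rule the gap is 1.0 kcal/mol.

How often such an estimate holds was counted on some computed cases of the class; for further cases it may hold less often.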